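`Brc1ccc(C[C:9]#[CH:5])cc1.Cl[B:1](Cl)[Cl:8]`

Two bonds have to be made, C5-B1 and C9-Cl8, and one has to be broken, B1-Cl8, in this reaction: `Brc1ccc(C[C:9]#[CH:5])cc1.Cl[B:1](Cl)[Cl:8]>>Cl[B:1](Cl)/[CH:5]=[C:9](/Cc1ccc(Br)cc1)[Cl:8]`. The step drawn here, read from left to right, is a haloboration of an alkyne, boron and the halogen adding to one side over four centres.

The left side holds two molecules. One is `[CH:5]#[C:9]Cc1ccc(Br)cc1`, an alkyne with its triple bond at the end of the chain: C5 is the end carbon and carries a hydrogen, while C9 is the inner carbon and carries a methylene group. That methylene group links the alkyne to a benzene ring with a bromine at the para position. The other molecule is `Cl[B:1](Cl)[Cl:8]`, boron trichloride, with three chlorines on B1, and Cl8 is the one of the three that changes partner. The right side holds a single molecule, `Cl[B:1](Cl)/[CH:5]=[C:9](\[Cl:8])Cc1ccc(Br)cc1`, an alkenyl dichloroborane. The new C5-B1 bond puts boron on the end carbon, the one with the hydrogen. The new C9-Cl8 bond puts the chlorine on the inner carbon, the one with the methylene group. C5-C9, drawn as a triple bond on the left, is drawn as a double bond on the right. Boron has three substituents on both sides, and on the right a carbon stands in the place of Cl8. As drawn, B1 and Cl8 lie on the same side of the new double bond, and B1 lies across it from the methylene group.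

In this class two molecules become one; the geometries, the harmonic frequencies and the energies all come from one level, B3LYP-D3(BJ)/def2-SVP in the gas phase; both reaction energies are taken between the separate, relaxed molecules of the two sides, the reactant side's energy being taken off the product side's; free energies are for ideal gases at 298.15 K, each species at 1 atm; the entropy term of a correction is minus that temperature times the change of entropy, so a loss of entropy gives it a plus sign. The electronic reaction energy of this step, -24.2 kcal/mol, becomes -10.4 kcal/mol in free energy: the correction amounts to +13.8 kcal/mol. By itself the entropy term is +11.3 kcal/mol: of two molecules' translation and rotation only one molecule's is left in the product; beside the entropy term stands +2.5 kcal/mol of zero-point energy and thermal enthalpy. Whatever the class, over 30,148 computed steps in which two molecules become one, the largest with 28 non-hydrogen atoms, the correction has a median of +18.1 kcal/mol, and four in five lie between +16.0 kcal/mol and +19.8 kcal/mol; a step of an unknown class can go by the rule by the count of molecules: add 18.1 kcal/mol to its electronic reaction energy, with a margin of 2.1 kcal/mol. The margin is too narrow for some kinds of joining, though, whose correction is only about 15 kcal/mol. +13.9 kcal/mol is the median correction of 87 counted steps of this one class; four in five of them lie from +12.8 kcal/mol to +15.1 kcal/mol; the step told here stands inside that range. The class's own rule puts the reaction energy in free energy of a further step of the class at its electronic reaction energy plus 13.9 kcal/mol, margin 1.2 kcal/mol, and at least four in five of the counted corrections lie that near the median; such a margin covers the correction alone and says nothing of how accurate either reaction energy is. For this step the count of molecules alone leads to -6.1 kcal/mol, the calculation to -10.4 kcal/mol: a gap of 4.3 kcal/mol, outside the count's margin of 2.1 kcal/mol. The class's rule, worked likewise: -24.2 kcal/mol plus 13.9 kcal/mol gives -10.3 kcal/mol, and that lies 0.1 kcal/mol from the computed -10.4 kcal/mol, inside the class's margin of 1.2 kcal/mol; on this step the class's rule is the closer of the two.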